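`C1CC1[N+:3](=[CH2:2])[O-:5].COC[N:4]=[CH2:9]`

The bonds to be made and broken run between the labelled atoms C2, N3, O5, N4 and C9 in this reaction: `C1CC1[N+:3](=[CH2:2])[O-:5].COC[N:4]=[CH2:9]>>COC[N:4]1[O:5][N:3](C2CC2)[CH2:2][CH2:9]1`. As drawn, from left to right, this step is a 1,3-dipolar cycloaddition of a nitrone to an imine. This way round is one of two ways in which these two partners could add; calculation alone does not settle which way such partners take in an experiment. The nitrone `[CH2:2]=[N+:3]([O-:5])C1CC1` has a positively charged N3 doubly bonded to the methylene carbon C2 and singly bonded to O5, which carries the negative charge; N3 also bears a cyclopropyl ring. The imine `[CH2:9]=[N:4]COC` has its methylene carbon C9 doubly bonded to N4, and N4 bears a methoxymethyl group. Two bonds form: C2-C9 joins the two methylene carbons, and O5-N4 joins the nitrone oxygen to the imine nitrogen. C2-N3 drops to a single bond, and C9-N4 drops to a single bond. The product `COC[N:4]1[CH2:9][CH2:2][N:3](C2CC2)[O:5]1` has a new five-membered ring, in which O5 links the two nitrogens and the two carbons form the bridge on the other side. N3 and N4 now each bear three single bonds, and N3 and O5 carry no charge. Barriers from the separated molecules, in electronic energy, in the gas phase, on geometries optimised at B3LYP-D3(BJ)/def2-SVP. This step's numbers are for its endo transition state. At M06-2X/def2-TZVP this step's barrier is 26.8 kcal/mol, at ωB97M-V/def2-TZVP 25.2 kcal/mol: a move by -1.6 kcal/mol. Of its class 65 steps are computed alike: for them that move has a median of -0.7 kcal/mol, and eight of ten lie between -1.1 kcal/mol and -0.3 kcal/mol: this step lies under the lower end of that span. A next step of this class computed alike: its barrier at M06-2X/def2-TZVP plus the class's median, give or take 0.4 kcal/mol, is what to expect at ωB97M-V/def2-TZVP: it held in eight of ten or more of these steps. With nothing added this step's barriers at M06-2X/def2-TZVP and at ωB97M-V/def2-TZVP lie 1.6 kcal/mol apart; adding the median gives 26.1 kcal/mol and leaves 0.9 kcal/mol: outside the allowance. This step does not belong to the 65 steps counted.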